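The forecaster thought at once of a four-centre addition when it saw the two structures. Let us put them on the board: `C[OH:2]` and `C[N:5]=[O:6]`, going to `C[O:2][N:5](C)[OH:6]`. As drawn, O2-N5 forms, H2-O6 forms and O2-H2 breaks, and the reacting atoms O2, H2, O6 and N5 make a ring of four atoms at the transition state.

We retell the forecaster's argument before we look at anything computed. The forecaster reasoned that the nitroso nitrogen should take up the alcohol oxygen while the nitroso oxygen should take up the proton. It reasoned that the two events would suit each other electronically. The forecaster judged the two methyl groups to be spectators whose small effects would cancel. The forecaster argued that a proton crossing so small a ring could not travel in a straight line, and that this should cost energy. It thought that giving up the pi bond of the nitroso group would add to the cost, with no second alcohol molecule to relay the proton. From barriers that it assumed to be usual for additions of this kind, the forecaster inferred its value for the barrier. For the geometry, the forecaster pictured the proton roughly midway in its transfer, and it expected the old bond to hydrogen to be stretched accordingly. The forecaster thought that the new bond from oxygen to nitrogen would still be long but within bonding range. The forecaster concluded that neither event would be near completion, and that the transition state should therefore be central.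

Now we turn to the calculation, and we start with names: partner A is `C[N:5]=[O:6]`, which bears N5 and O6, and partner B is `C[OH:2]`, which bears O2 and H2. We look at the geometry of the saddle point, where the optimised structure has an O2-N5 distance of 1.80 Å at the transition state. On that distance, the forecast of 1.75 Å for O2-N5 came out 0.05 Å too short, which counts as a hit. Next to it we write the bond that carries the proton away from the alcohol, and we find an O2-H2 distance of 1.24 Å. The forecast of 1.20 Å for O2-H2 came out 0.04 Å too short, which counts as a hit. On the other side of the proton, H2-O6 at the transition state, 1.23 Å, and O2-H2, 1.24 Å, are about the same.

For the height of the climb we need a convention: energies are given in electronic energy at M06-2X/def2-TZVP//B3LYP-D3(BJ)/def2-SVP in the gas phase, unless something else is named, and a barrier is counted from the separated molecules. We split the climb between the two molecules, and the 12.5 kcal/mol of electronic energy to distort partner A, the 27.4 kcal/mol of electronic energy to distort partner B and the electronic interaction energy of -1.6 kcal/mol between them add up to the barrier of 38.3 kcal/mol in electronic energy above the separated molecules at B3LYP-D3(BJ)/def2-SVP in the gas phase. The single-point energy on that same geometry yields a 45.8 kcal/mol barrier in electronic energy above the separated molecules at M06-2X/def2-TZVP//B3LYP-D3(BJ)/def2-SVP in the gas phase. Here the blind forecast of 33.0 kcal/mol for the barrier in electronic energy above the separated molecules at M06-2X/def2-TZVP//B3LYP-D3(BJ)/def2-SVP in the gas phase came out 12.8 kcal/mol too low.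

The remaining question is how far the bonds have come, and for that by bond order is meant the Wiberg bond order in the IAO basis, at B3LYP-D3(BJ)/def2-SVP. In the calculation, O2-N5 stands at 64% of its change in bond order at the transition state, and O2-H2 stands at 48% of its change in bond order. For the new bond to hydrogen, H2-O6 stands at 46% of its change in bond order. Across these bonds, the three forming and breaking bonds have made 53% of their change in bond order on average. As to where the saddle point lies along the path, the blind forecast that the transition state would be central holds: the transition state is central.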